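`N#C[C:4]#[N+:7][O-:6].CO/[CH:5]=[CH:1]/C=O`

Two bonds have to be made, C4-C5 and O6-C1. Nothing is broken outright. I check that against the structures. One partner is `N#C[C:4]#[N+:7][O-:6]`, with a cyano group on C4, then N7, then O6 carrying the negative formal charge. The other is `CO/[CH:5]=[CH:1]/C=O`, with a methoxy group on C5 and an aldehyde group on C1. The product is `CO[C@H:5]1[C:4](C#N)=[N:7][O:6][C@@H:1]1C=O`.

I go through the remaining changes one by one. C4-N7 is drawn triple in the reactant and double in the product. C5-C1 drops to a single bond. C4 now holds C5, and O6 now holds C1. So a ring closes, and I count its members in the product: C5, C4, N7, O6, C1. Five atoms. At the saddle point the reacting atoms likewise form a ring of five atoms, and the aldehyde's carbonyl group is s-cis to the reacting double bond beside it.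

The saddle point and the minima on both sides were optimised at B3LYP-D3(BJ)/def2-SVP in the gas phase. Every other level is a single point on those same structures. That leaves me two questions. How does the barrier of this step differ when I go to another level? And how high is it at each of them?

I need a convention before any energy: unless something else is named, an energy here is an electronic energy at B3LYP-D3(BJ)/def2-SVP in the gas phase, and a barrier is counted from the separated molecules.

Shifts come before the barriers. I keep the name and change the basis set: going from B3LYP-D3(BJ)/def2-SVP to B3LYP-D3(BJ)/def2-TZVP//B3LYP-D3(BJ)/def2-SVP, in electronic energy in the gas phase, raises the barrier, counted from the separated molecules, by 2.7 kcal/mol. Next I keep the basis set of the geometry and go through the other names. For the first of them, going from B3LYP-D3(BJ)/def2-SVP to PBE0-D3(BJ)/def2-SVP//B3LYP-D3(BJ)/def2-SVP, in electronic energy in the gas phase, moves the barrier, counted from the separated molecules, by 0.4 kcal/mol, which counts as about the same. For the second, going from B3LYP-D3(BJ)/def2-SVP to ωB97X-D/def2-SVP//B3LYP-D3(BJ)/def2-SVP, in electronic energy in the gas phase, raises the barrier, counted from the separated molecules, by 3.9 kcal/mol. The remaining level differs in both parts of its name: going from B3LYP-D3(BJ)/def2-SVP to M06-2X/6-31G(d)//B3LYP-D3(BJ)/def2-SVP, in electronic energy in the gas phase, raises the barrier, counted from the separated molecules, by 3.3 kcal/mol.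

Now the barriers themselves, in the same order. My starting value is a 14.1 kcal/mol barrier in electronic energy above the separated molecules at B3LYP-D3(BJ)/def2-SVP in the gas phase. The calculation then finds a 16.8 kcal/mol barrier in electronic energy above the separated molecules at B3LYP-D3(BJ)/def2-TZVP//B3LYP-D3(BJ)/def2-SVP in the gas phase. After that I note a 14.6 kcal/mol barrier in electronic energy above the separated molecules at PBE0-D3(BJ)/def2-SVP//B3LYP-D3(BJ)/def2-SVP in the gas phase. Then comes an 18.0 kcal/mol barrier in electronic energy above the separated molecules at ωB97X-D/def2-SVP//B3LYP-D3(BJ)/def2-SVP in the gas phase. The list closes with a 17.5 kcal/mol barrier in electronic energy above the separated molecules at M06-2X/6-31G(d)//B3LYP-D3(BJ)/def2-SVP in the gas phase.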